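`C[C:5]1(C)[S:9][CH:8]=[CH:3][CH:6]=[C:1]1c1ccc(Cl)cc1>>C[C:5](C)=[C:1](c1ccc(Cl)cc1)/[CH:6]=[CH:3]\[CH:8]=[S:9]`

`C[C:5]1(C)[CH:1]=[CH:6][CH:3]=[CH:8][S:9]1>>C[C:5](C)=[CH:1]/[CH:6]=[CH:3]\[CH:8]=[S:9]`

One class holds both reactions shown: taken from left to right as drawn, either one is a six-electron ring opening of a 2H-thiopyran, in which the bond from sulfur to the saturated ring carbon breaks, to an open-chain thiocarbonyl compound with a cis middle double bond.

A single change separates the two structures: C1 carries a 4-chlorophenyl group in the 4-chlorophenyl member and a hydrogen atom in the hydrogen member. On the left-hand side of each reaction stands a six-membered ring of C5, S9, C8, C3, C6 and C1. S9 links C8 to C5, C5 is the saturated ring carbon with two methyl groups, and the ring has two carbon-carbon double bonds, C3-C8 and C1-C6. On the right-hand side stands an open chain in the sequence C5, C1, C6, C3, C8, S9, with the two methyl groups on C5 at one end and sulfur at the other. In both reactions S9-C5 breaks. S9-C8, C5-C1 and C6-C3 each rise to a double bond. C1-C6 and C3-C8 each drop to a single bond. The group that differs sits directly on C1, an atom whose bonds change, on both sides. On the left-hand side C1 is the ring neighbour of C5, one end of the broken bond, and stands two bonds from S9 by way of C5. On the right-hand side C1 is the inner carbon of the C5-C1 double bond and stands four bonds from S9 by way of C6, C3 and C8.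

For both members the reaction energy is taken between the reactant and the product, each at its lowest located minimum, right-hand side less left-hand side; structures are not part of the comparison: reactants and products are the gas-phase ones in both media; lower means further towards the negative; at 1.0 kcal/mol or less apart, two reaction energies are too close to call; neither the kind of energy nor the level changes: each number is an electronic reaction energy at B3LYP-D3(BJ)/def2-SVP. For the reaction energy in the gas phase the calculation returns 15.7 kcal/mol for the 4-chlorophenyl member and 10.9 kcal/mol for the hydrogen member; the difference comes to 4.8 kcal/mol, and the lower value belongs to the hydrogen member. In a conductor-like polarizable continuum model of acetonitrile the reaction energy of the 4-chlorophenyl member is 14.5 kcal/mol and that of the hydrogen member 8.2 kcal/mol; the two differ by 6.3 kcal/mol, with the hydrogen member the lower. Subtracting the 4-chlorophenyl member's reaction energy from the hydrogen member's gives the energy of a formal exchange: the hydrogen member's reaction forwards, the 4-chlorophenyl member's backwards. Between the gas phase and the conductor-like model of acetonitrile the shifts in reaction energy are -1.2 kcal/mol for the 4-chlorophenyl member, -2.7 kcal/mol for the hydrogen member; the difference was -4.8 kcal/mol and becomes -6.3 kcal/mol: a change of 1.5 kcal/mol. In this class, where 222 pairs of 205 reactions are counted, a pair's difference changes by a median of 0.6 kcal/mol, against 1.5 kcal/mol for a reaction energy alone, both as sizes; in eight pairs out of ten the change is 1.3 kcal/mol or less; ranking is possible in the gas phase for 181 pairs: in the conductor-like model of acetonitrile the ranking comes out the same in 173, opposite in none, too close to call in 8; this pair is part of that count. If a further pair from the class is to be judged, the difference in the gas phase serves as the estimate in the conductor-like model of acetonitrile, to within 1.3 kcal/mol eight times out of ten; in 173 of the 181 ranked pairs the lower member stays the same; the 0.6 kcal/mol of a difference compares with 1.5 kcal/mol for a reaction energy on its own: at least double; the counts compare one setting with the other and give no verdict on the continuum model. This pair's own difference changes by 1.5 kcal/mol between the two settings, outside the rule's 1.3 kcal/mol; the ranking is the same both times: the hydrogen member lies lower in the gas phase and in the conductor-like model of acetonitrile.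

How often such an estimate holds was counted on some computed cases of the class; for further cases it may hold less often.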